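`C/[C:4](C1CC1)=[S+:9]\[O-:6].FC(F)(F)[C:1]#[CH:8]`

The ring of five atoms in which the bonds change holds C4, S9 and O6 of one molecule and C1 and C8 of the other. The molecule with C4 is `C/[C:4](C1CC1)=[S+:9]\[O-:6]`: C4 carries a methyl group and a cyclopropyl group and is drawn with a double bond to S9, and S9 carries O6. Formal charges stand on this unit as drawn, plus on S9 and minus on O6. As drawn, the cyclopropyl group stands trans to O6 across the double bond, and the methyl group stands cis to it. The other molecule is `FC(F)(F)[C:1]#[CH:8]`, a terminal alkyne: C8 carries the hydrogen, and C1 carries the trifluoromethyl group.

Two new bonds appear in one step. C4-C8 forms, joining the carbon that carries the methyl and cyclopropyl groups to the hydrogen-bearing end of the alkyne, and O6-C1 forms, joining the oxygen to the end that carries the trifluoromethyl group. In the same step C4-S9 drops to a single bond and C8-C1 drops to a double bond. S9 and O6 stay neighbours, and the product is drawn with formal charges on neither.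

The product is `C[C@:4]1(C2CC2)[S:9][O:6][C:1](C(F)(F)F)=[CH:8]1`, a neutral ring with the atoms in the order C4, S9, O6, C1, C8. C4 is a ring carbon bonded to S9 and C8, and it keeps both the methyl group and the cyclopropyl group; it is a stereocentre with four different substituents, drawn as one configuration. S9 has C4 and O6 as its ring neighbours and carries no substituent. C1 carries the trifluoromethyl group and lies between O6 and C8. C8 keeps its hydrogen, and the ring's one carbon-carbon double bond runs between C1 and C8.

43 reactions that we have computed ourselves make up a card of this reaction's class: each, as drawn, a 1,3-dipolar cycloaddition of a sulfine (a thiocarbonyl oxide) to an alkyne, each with a path that joins its two ends; all of them are computed here along the path that bonds the substituted carbon of the alkyne to the oxygen end of the dipole, and vary in the group trans to the oxygen on the thiocarbonyl S-oxide's methyl-bearing carbon and in the group on the triple bond. The level is ωB97M-V/def2-TZVP//B3LYP-D3(BJ)/def2-SVP in the gas phase, the energies are electronic, and a barrier counts from the separated molecules. From 18.5 kcal/mol to 23.8 kcal/mol run the middle eight tenths of the card's barriers; the median of all is 21.2 kcal/mol. With each member left out in turn, the median of the others misses its barrier by 1.7 kcal/mol on the mean and comes within two kcal/mol for 60% of them. Left out in its turn, this reaction is given 21.3 kcal/mol. Computed for this reaction itself, the barrier is 20.8 kcal/mol. Against the card's middle eight tenths this barrier lies inside the span. The estimate came out 0.5 kcal/mol too high, a miss smaller than the card's mean error of 1.7 kcal/mol. At the saddle point, for C4-C8 eight of ten of the card's reactions have 2.06 Å to 2.26 Å, the card estimates 2.11 Å, and the calculation gives 2.30 Å; for O6-C1 eight of ten of the card's reactions have 2.08 Å to 2.44 Å, the card estimates 2.28 Å, and the calculation gives 2.05 Å. As judged by how far its bonds have changed, the saddle point is early.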